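Which bonds change in the step `C[S@@+:7]([CH2-:3])[CH2:8][CH3:6]>>C[S:7][CH3:3].[CH2:8]=[CH2:6]`, and what barrier does it have?

The bond H6-C3 forms, H6-C6 breaks, C8-S7 breaks, and C6-C8 rises to a double bond. As drawn, from left to right, this step is an alpha',beta elimination of a free sulfonium ylide over five centres, the ylide carbon taking the beta hydrogen, giving an alkene and a sulfide. The reactant `[CH2-:3][S@+:7](C)[CH2:8][CH3:6]` is a single molecule in which S7 bears a positive formal charge and three carbon groups: a methyl group, the methylene carbon C3 with a negative formal charge, and an ethyl group joined through C8. C6 is the methyl end of that ethyl group and carries H6 among its three hydrogens. The five centres are C3, S7, C8, C6 and H6. The products are the neutral sulfide `C[S:7][CH3:3]`, in which C3 now bears the former H6 as a methyl group and S7 has no formal charge, and the alkene `[CH2:8]=[CH2:6]`, in which C6 and C8 each bear two hydrogens.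

B3LYP-D3(BJ)/def2-SVP for energies, geometries and harmonic frequencies alike, an ideal gas at 298.15 K and 1 atm; in this class one molecule passes through the saddle point, and barriers count from the reactant at its lowest located minimum. The Gibbs free energy of activation is the electronic barrier plus the changes in zero-point energy and thermal enthalpy, plus the entropy term, which is minus the temperature times the change in entropy. A barrier of 8.6 kcal/mol in free energy stands beside this step's electronic barrier of 10.4 kcal/mol: the correction is -1.8 kcal/mol. The median of the corrections over 62 counted steps of this class is -1.9 kcal/mol; between -2.4 kcal/mol and -1.3 kcal/mol lie four of five; the step told here lies inside that range. With only the electronic barrier of a further step in hand: take off 1.9 kcal/mol, keep 0.6 kcal/mol as margin; at least four of five counted steps lay inside. 10.4 kcal/mol less 1.9 kcal/mol leaves 8.5 kcal/mol; computed: 8.6 kcal/mol; the gap, 0.1 kcal/mol, lies inside the margin. With the geometries unchanged, a better level, ωB97M-V/def2-TZVP, gives this step an electronic barrier of 19.3 kcal/mol.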